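What happens to the bonds in `CCC[C:2](=[O:1])[CH2:4][B:5]1OCCCO1>>CCC[C:2]([O:1][B:5]1OCCCO1)=[CH2:4]`, and how high is the barrier of this step?

B5-O1 has to form and B5-C4 has to break. The step drawn here, read from left to right, is a 1,3-shift of boron from carbon to oxygen in an alpha-boryl ketone. The reactant is a ketone: C2 carries the carbonyl oxygen O1 through a double bond, a propyl chain and the methylene carbon C4. C4 bears two hydrogens and the boron atom B5. B5 has three bonds, one to C4 and two to ring oxygens. The boron belongs to a six-membered ring made of the boron itself, two oxygens and a chain of three carbons. In the reactant, O1 and B5 are linked through C2 and C4, in the chain O1, C2, C4, B5. In the product, `[CH2:4]=[C:2](CCC)[O:1][B:5]1OCCCO1`, B5-O1 is the new bond, C2-O1 drops to a single bond and C4-C2 rises to a double bond. O1 now bears C2 and B5, B5 now bears three oxygens, and C4 is a methylene end.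

Geometries from B3LYP-D3(BJ)/def2-SVP; on them electronic energies in the gas phase, barriers from the reactant at its lowest located minimum. The barrier of this step: 26.3 kcal/mol at M06-2X/def2-TZVP; 26.6 kcal/mol at ωB97M-V/def2-TZVP; the move, +0.3 kcal/mol. The median move among 88 steps of its class computed alike is +0.5 kcal/mol; eight of ten are found in the span from +0.1 kcal/mol to +1.0 kcal/mol: this step lies inside that span. Little comes from the class's median move, +0.5 kcal/mol, so look to the allowance; take what M06-2X/def2-TZVP gives for the barrier of a next step computed alike, add the class's median, and the result estimates the ωB97M-V/def2-TZVP barrier within an allowance of 0.5 kcal/mol: eight of ten or more of the counted steps lay inside. With nothing added this step's barriers at M06-2X/def2-TZVP and at ωB97M-V/def2-TZVP lie 0.3 kcal/mol apart; the sum with the median, 26.8 kcal/mol, is 0.2 kcal/mol off, within the allowance. The 88 steps counted do not include this step.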